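In `C1CC1[N+:3](=[CH2:9])[O-:7].Fc1ccc([C:6]#[CH:4])cc1>>Fc1ccc([C:6]2=[CH:4][O:7][N:3](C3CC3)[CH2:9]2)cc1`, a cyclopropyl group sits on N3 of the nitrone `[CH2:9]=[N+:3]([O-:7])C1CC1`, and N3 is bonded to both C9 and O7. A fluorophenyl group sits on C6 of the alkyne `[CH:4]#[C:6]c1ccc(F)cc1`, and a hydrogen sits on C4. As drawn, C9-C6 and O7-C4 form, C9-N3 drops to a single bond, and C6-C4 becomes a double bond. The one change replaces the cyclopropyl group with a phenyl group, which gives the nitrone `[CH2:9]=[N+:3]([O-:7])c1ccccc1`. This change sits on N3, an atom that gains no bond, and next to C9 and O7, which each gain one.

The forecaster reasoned that a phenyl group on nitrogen would conjugate with the carbon-nitrogen double bond of the nitrone. That conjugation should be largely lost at the transition state, and the forecaster expected the loss to add to the phenyl barrier. The forecaster thought the cyclopropyl group would act as a simple donor with no such conjugation to lose. The forecaster concluded that the cyclopropyl member would have the lower barrier, and it guessed a figure for the gap.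

Energies are given in electronic energy at ωB97M-V/def2-TZVP//B3LYP-D3(BJ)/def2-SVP in the gas phase and a barrier is counted from the separated molecules, unless something else is named. The blind forecast that the cyclopropyl member would have the lower barrier does not hold: the barrier in electronic energy above the separated molecules at ωB97M-V/def2-TZVP//B3LYP-D3(BJ)/def2-SVP in the gas phase for the phenyl member, 11.1 kcal/mol, is lower than that for the cyclopropyl member, 15.1 kcal/mol. From one member to the other, the barrier in electronic energy above the separated molecules at ωB97M-V/def2-TZVP//B3LYP-D3(BJ)/def2-SVP in the gas phase of the cyclopropyl member lies 4.0 kcal/mol above that of the phenyl member. Now the size of the gap. The blind forecast of 3.0 kcal/mol for the gap by which the cyclopropyl member would lie below the other, both barriers taken in electronic energy above the separated molecules at ωB97M-V/def2-TZVP//B3LYP-D3(BJ)/def2-SVP in the gas phase, came out 7.0 kcal/mol too large.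

Each member's saddle point has the reacting atoms in a ring of five. The bond orders are of Wiberg's kind, in the IAO basis and the charges are IAO charges, at B3LYP-D3(BJ)/def2-SVP. The two new bonds start from C9 and O7, the neighbours of N3. At the transition state of the cyclopropyl member, C9-C6 and O7-C4 are about equally far along. With the phenyl group on N3, C9-C6 and O7-C4 are about equally far along at the transition state of the phenyl member. On the position of the saddle point along the path, the transition state is early in both members. Looking at the bonds and the reacting atoms, the two members are about the same in the share of its change in bond order that C9-C6 has made, the share of its change in bond order that O7-C4 has made, the charge on C9, the charge on O7, the charge on C6 and the charge on C4, all at the transition state.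

The cyclopropyl member closes to `Fc1ccc(C2=CON(C3CC3)C2)cc1`, and the phenyl member closes to `Fc1ccc(C2=CON(c3ccccc3)C2)cc1`. For these two ends of the path, the reaction energy in electronic energy between the separate, relaxed molecules of the two sides at ωB97M-V/def2-TZVP//B3LYP-D3(BJ)/def2-SVP in the gas phase for the cyclopropyl member, -50.3 kcal/mol, is higher than that for the phenyl member, -52.5 kcal/mol. Turning to the level of the geometries, the barrier in electronic energy above the separated molecules at B3LYP-D3(BJ)/def2-SVP in the gas phase for the phenyl member, 6.3 kcal/mol, is lower than that for the cyclopropyl member, 10.6 kcal/mol.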